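`c1csc([C:5]#[N+:3][O-:6])c1.C[C:8](C)=[CH:1]Br`

The bonds to make are C5-C1 and O6-C8, and you can read both off the drawing: `c1csc([C:5]#[N+:3][O-:6])c1.C[C:8](C)=[CH:1]Br>>C[C:8]1(C)[O:6][N:3]=[C:5](c2cccs2)[C@H:1]1Br`. The step drawn here, read from left to right, is a 1,3-dipolar cycloaddition of a nitrile oxide to an alkene. Walk round the atoms with me. C5 carries the thiophene ring and is bonded to N3, and N3 holds O6. On the other partner, C8 carries two methyl groups, while C1 carries the bromine and a hydrogen. What has to give way? Nothing breaks outright: C1-C8 drops to a single bond, and C5-N3 goes from triple to double. The new bonds close a ring of five atoms: C5, N3, O6, C8 and C1.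

Now, what do you mean when you say "the barrier" of this step? How high is it, and does that number stay put when you change the method or the medium? Pin down your terms now: the setting, unless another is named: electronic energy, ωB97M-V/def2-TZVP//B3LYP-D3(BJ)/def2-SVP, the gas phase, with a barrier measured from the separated molecules. How high, then? This saddle point has a barrier of 13.6 kcal/mol at ωB97M-V/def2-TZVP//B3LYP-D3(BJ)/def2-SVP in the gas phase, in electronic energy, above the separated molecules.

Same saddle point, other methods: what do you get? Keeping the structures of the saddle point and of the minima on both sides as B3LYP-D3(BJ)/def2-SVP gave them, the barrier in electronic energy above the separated molecules in the gas phase is 9.5 kcal/mol at B3LYP-D3(BJ)/def2-SVP, 7.9 kcal/mol at B3LYP-D3(BJ)/6-31G(d), 12.3 kcal/mol at B3LYP-D3(BJ)/def2-TZVP and 13.6 kcal/mol at ωB97M-V/def2-TZVP. Now measure the others against the method that made the geometries. What does the first basis set do? Going from B3LYP-D3(BJ)/def2-SVP to B3LYP-D3(BJ)/6-31G(d)//B3LYP-D3(BJ)/def2-SVP, in electronic energy in the gas phase, lowers the barrier, counted from the separated molecules, by 1.6 kcal/mol. And the other basis set? Going from B3LYP-D3(BJ)/def2-SVP to B3LYP-D3(BJ)/def2-TZVP//B3LYP-D3(BJ)/def2-SVP, in electronic energy in the gas phase, raises the barrier, counted from the separated molecules, by 2.8 kcal/mol.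

Last comes the medium. What happens when you wrap the molecules in a continuum? Take the polar solvent with its two models. With the first, at B3LYP-D3(BJ)/def2-SVP, in electronic energy, a conductor-like polarizable continuum model of acetonitrile in place of the gas phase raises the barrier, counted from the separated molecules, by 1.7 kcal/mol. With the second, at B3LYP-D3(BJ)/def2-SVP, in electronic energy, the SMD (solvation model based on density) continuum model of acetonitrile in place of the gas phase raises the barrier, counted from the separated molecules, by 1.8 kcal/mol. Then change the solvent and run through the same two models. With the first, at B3LYP-D3(BJ)/def2-SVP, in electronic energy, a conductor-like polarizable continuum model of toluene in place of the gas phase moves the barrier, counted from the separated molecules, by 0.9 kcal/mol: the two values count as about the same. With the second, at B3LYP-D3(BJ)/def2-SVP, in electronic energy, the SMD (solvation model based on density) continuum model of toluene in place of the gas phase raises the barrier, counted from the separated molecules, by 1.9 kcal/mol.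

Where does the step lead? The step has a reaction energy of -36.7 kcal/mol at B3LYP-D3(BJ)/def2-SVP in the gas phase, in electronic energy, between the minima at the two ends of the path. It also has a reaction energy of -46.1 kcal/mol at ωB97M-V/def2-TZVP//B3LYP-D3(BJ)/def2-SVP in the gas phase, in electronic energy, between the minima at the two ends of the path.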